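`C[Si](C)(C)CC[CH2:1][C:2](=O)[CH:9]=[N+:6]=[N-:8]`

Three bonds have to be made or broken here: C1-C9 forms, while C1-C2 and C9-N6 break. In the same step C2-C9 rises to a double bond, and N6-N8, drawn double in the starting material, is drawn triple in the nitrogen molecule that leaves.

The starting material is `C[Si](C)(C)CCCC(=O)C=[N+]=[N-]`, an open-chain ketone with no ring anywhere in it. Labelled, it is `C[Si](C)(C)CC[CH2:1][C:2](=O)[CH:9]=[N+:6]=[N-:8]`. Its carbonyl carbon, C2, has two carbon neighbours. On one side stands C1, a methylene carbon at the end of an alkyl chain. On the other side stands C9, which carries one hydrogen and the diazo group. In that group N6 bears the formal positive charge and N8 the formal negative charge.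

Going out along the chain from C1, there are two further methylene carbons and then the silicon atom, which carries three methyl groups. The trimethylsilyl group is therefore separated from the reacting atoms by those two methylene carbons, and nothing but hydrogen sits on C1 apart from the chain and C2.

The whole change, drawn with its labels, is `C[Si](C)(C)CC[CH2:1][C:2](=O)[CH:9]=[N+:6]=[N-:8]>>C[Si](C)(C)CC[CH2:1][CH:9]=[C:2]=O.[N:6]#[N:8]`. In plain terms, the alkyl chain moves across from the carbonyl carbon to its neighbour as the diazo group leaves as nitrogen gas. The organic product is the ketene `C[Si](C)(C)CCCC=C=O`, and the other product is `N#N`.

In the ketene the oxygen is still on C2, which now has C9 as its one carbon neighbour. C9 keeps its hydrogen and now carries the chain through C1. C1 keeps its two hydrogens, and the trimethylsilyl group stands at the far end of the chain, with the same two methylene carbons between it and C1. Neither product carries a formal charge.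

This reaction's class has a card, which rests on 56 reactions of our own computing; each is, as drawn, a Wolff rearrangement, and has a path that joins its two ends; all of them start from a diazoketone in which a primary carbon shifts (Wolff). At ωB97M-V/def2-TZVP//B3LYP-D3(BJ)/def2-SVP in the gas phase, all energies are electronic; a barrier counts from the minimum at the reactant end of the path. The card's barriers have a median of 34.0 kcal/mol; eight of ten lie between 33.0 kcal/mol and 36.1 kcal/mol. Tried on its own members, each left out in turn, the median of the others misses the calculated barrier by 1.0 kcal/mol on the mean; 88% of these estimates lie within two kcal/mol. The card's estimate for this reaction, made without it, comes to 34.0 kcal/mol. The calculation gives a barrier of 33.6 kcal/mol. Among the card's barriers this one lies inside the span that holds eight of ten. The estimate came out 0.4 kcal/mol too high, a miss smaller than the card's mean error of 1.0 kcal/mol. At the saddle point, for C1-C9 the card's middle eight tenths run from 2.20 Å to 2.24 Å, the card's estimate is 2.22 Å, the calculated length 2.23 Å; for C1-C2 the card's middle eight tenths run from 1.59 Å to 1.64 Å, the card's estimate is 1.60 Å, the calculated length 1.59 Å; for C9-N6 the card's middle eight tenths run from 2.11 Å to 2.23 Å, the card's estimate is 2.19 Å, the calculated length 2.16 Å. As judged by how far its bonds have changed, the saddle point is early.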